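In `[CH:5]#[N+:7][O-:8].CC(=O)O[C:1]1=[CH:9]CCCC1>>CC(=O)O[C@@:1]12CCCC[C@@H:9]1[CH:5]=[N:7][O:8]2`, the alkene carbon C1 carries an acetoxy group through its ester oxygen, and the alkene carbon C9 carries one hydrogen. The step drawn here, read from left to right, is a 1,3-dipolar cycloaddition of a nitrile oxide to an alkene. The nitrile oxide `[CH:5]#[N+:7][O-:8]` is a chain of three heavy atoms, C5, N7 and O8. C5 bears one hydrogen and no other substituent, and a triple bond joins it to N7. N7 carries a formal positive charge and the terminal O8 a formal negative charge. The alkene `CC(=O)O[C:1]1=[CH:9]CCCC1` is an enol acetate, built on a six-membered carbocycle with one double bond, C9-C1. Four methylene groups complete this ring and link C9 back to C1. C1 therefore has no hydrogen: its neighbours are the acetoxy oxygen, a ring methylene group and C9. C9 has its hydrogen, a ring methylene group and C1. The acetoxy group stands outside the bonds that change and is drawn the same on both sides. Two bonds form, and no bond is drawn as breaking. C5-C9 joins the carbon of the nitrile oxide to the alkene carbon that bears hydrogen, and O8-C1 joins the terminal oxygen to the alkene carbon that bears the acetoxy group. C9-C1 drops to a single bond, and C5-N7 passes from a triple to a double bond. The product `CC(=O)O[C@@:1]12CCCC[C@@H:9]1[CH:5]=[N:7][O:8]2` contains a new five-membered ring of C1, C9, C5, N7 and O8, fused to the six-membered ring along C9-C1. In it, C1 bears both the acetoxy group and O8, C9 bears its hydrogen and C5, and C5 bears its hydrogen and the double bond to N7. The formal charges on N7 and O8 are gone, and C1 and C9 are drawn as stereocentres. In this class two molecules meet at the saddle point; level, geometries and harmonic frequencies: B3LYP-D3(BJ)/def2-SVP; ideal gases, 298.15 K, 1 atm each; barriers count from the separated molecules. Added here are the changes in zero-point energy and thermal enthalpy and the entropy term, which is minus the temperature times the change in entropy. A correction of +12.5 kcal/mol leads from 11.4 kcal/mol in electronic energy to 23.9 kcal/mol in free energy. The entropy term alone comes to +12.1 kcal/mol: at the saddle point two molecules move as one unit, and free motion has turned into vibration. 1,460 reactions counted for the class: a median correction of +13.2 kcal/mol, four in five between +11.6 kcal/mol and +14.5 kcal/mol; here it lies inside that range. For a further reaction of the class: its electronic barrier plus 13.2 kcal/mol, margin 1.6 kcal/mol: enough in at least four of five counted reactions. This reaction's own sum, 24.6 kcal/mol, misses the computed 23.9 kcal/mol by 0.7 kcal/mol: inside the margin.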